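How high is the barrier of this step: `C[C:6]1=[C:5](c2ccc(F)cc2)[CH2:9][S:2](=O)(=O)[CH2:3]1>>C[C:6]([C:5](c1ccc(F)cc1)=[CH2:9])=[CH2:3].O=[S:2]=O`?

Let us start with what sits on the atoms that react. C6 carries a methyl group and C5 carries a fluorophenyl ring, its fluorine opposite the point of attachment. These two carbons are joined by the double bond of the five-membered ring. Each has a methylene neighbour: C3 stands next to C6, on the methyl side, and C9 stands next to C5, on the aryl side. Both methylene carbons are bonded to S2, which carries two oxygen atoms and closes the ring. Counted round, the ring holds four carbons and one sulfur. Neither the methyl group nor the fluorophenyl ring stands on a carbon bonded to sulfur; each is one carbon away from it.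

Now look at the other side of the arrow. Sulfur stands there with its two oxygens alone, as `O=[S:2]=O`, and the four ring carbons belong to the diene `[CH2:3]=[C:6](C)[C:5](=[CH2:9])c1ccc(F)cc1`. So both bonds to sulfur must go: C9-S2 breaks and C3-S2 breaks. No new connection appears between atoms that were apart; among the carbons, the change is one of bond order. C9-C5 rises to a double bond, C6-C3 rises to a double bond, and C5-C6 drops to a single bond. Each methylene carbon thus ends up as the terminus of a carbon-carbon double bond, and the methyl group and the fluorophenyl ring stay on C6 and C5, the two inner carbons of the diene. One molecule has become two.

That leaves the height of the saddle point joining the ring to its two products.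

Energies are electronic, at B3LYP-D3(BJ)/def2-SVP; the barrier is counted from the minimum at the reactant end of the path; each number in a solvent rests on single points at the gas-phase geometries and is set against the gas phase; 0.5 kcal/mol or less counts as about the same. The calculation finds a barrier of 20.5 kcal/mol in the gas phase for this step. In the conductor-like model acetonitrile raises the barrier by 2.0 kcal/mol and toluene raises it by 1.2 kcal/mol. In SMD acetonitrile raises the barrier by 2.4 kcal/mol and toluene raises it by 1.5 kcal/mol. The conductor-like model and SMD lie within 0.5 kcal/mol of each other in the barrier, for each solvent. Charges are IAO charges. The labelled atoms are S2, the methylene carbons C3 and C9 bonded to it, and the ring carbons C5 and C6; at them C9-S2 and C3-S2 break, C9-C5 and C6-C3 each rise to a double bond, and C5-C6 drops to a single bond. At the transition state the labelled atoms bear 0.64 e less charge, signs aside, than at the reactant end of the path. In every 100 steps computed alike whose labelled atoms bear over 0.10 e less charge, signs aside, at the transition state, acetonitrile in the conductor-like model lowers the barrier in 31, raises it in 33 and leaves it about the same in 36: this step belongs to the 33 with the higher barrier; in SMD acetonitrile raises this step's barrier. B3LYP-D3(BJ)/def2-SVP puts this step's gas-phase barrier too low: on the same geometries ωB97M-V/def2-TZVP gives 35.2 kcal/mol.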